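How high is the barrier when a ring carbon radical bonds to the end of methyl acrylate? The drawn reaction is `c1c2C[C@@H](C(O)=O)[CH:5]Cc3c2c(cc1)ccc3.COC(=O)[CH:4]=[CH2:8]>>c1c2cccc3C[C@@H](C(=O)O)[C@H:5](Cc(c23)cc1)[CH2:8][CH:4]C(OC)=O`. The change drawn is an addition of a carbon radical to an alkene that carries an acceptor group.

As drawn, one bond forms: C5-C8. C5 is the radical carbon of the substrate, and C8 is the terminal methylene carbon of the methyl acrylate. C8-C4 turns into a single bond, and in the product the radical centre sits on C4, the carbon that carries the ester group. On the substrate side, C5 lies next to the ring carbon that bears the carboxylic acid, and its other ring neighbour is a methylene carbon. The ring that carries the acid has seven members, three of them aromatic carbons.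

Two questions about the geometry are open. How close do C5 and C8 stand at the transition state? And how far has the alkene bond moved from a double bond there?

The calculation places C5-C8 at 2.36 Å at the saddle, alongside C8-C4 at 1.35 Å in the transition structure. For C8-C4, the two outer pictures are C8-C4 at 1.33 Å at the reactant end of the path and C8-C4 at 1.48 Å at the product end. For the forming bond, the comparison is C5-C8 at 1.55 Å at the product end.

What does it cost to reach that structure, and where does the step finish? For the energies, the zero is the two partners' complex, with gas-phase electronic energy. OrbMol v2 (a neural network potential) yielded both energies and geometries. The addition faces an 8.8 kcal/mol barrier. Its balance comes out as a reaction energy of -24.1 kcal/mol, between the path's two minima. The start is one located arrangement of the partners, in one conformer, which need not be the lowest. The potential aims to copy ωB97M-V with def2-TZVPD. Not drawn is a hydrogen bond at the start, from a hydroxyl hydrogen of the substrate to a carbonyl oxygen of the methyl acrylate.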